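`N#C[c:8]1[cH:1][cH:7]o[cH:3]1.O=C(C(F)(F)F)[CH:6]=[CH2:4]`

Let us put on the board what has to change: C7-C6 forms and C3-C4 forms, two new bonds, and no bond breaks. C1-C8 rises to a double bond, while C7-C1 drops to a single bond, C8-C3 drops to a single bond and C6-C4 drops to a single bond. As drawn, from left to right, this step is a Diels-Alder reaction. We start from `N#C[c:8]1[cH:1][cH:7]o[cH:3]1` and `[CH2:4]=[CH:6]C(=O)C(F)(F)F` and end at `N#C[C:8]1=[CH:1][C@H:7]2O[C@@H:3]1[CH2:4][C@H:6]2C(=O)C(F)(F)F`. In the five-membered ring the cyano group stands on C8, and the ring oxygen joins C3 to C7. In the second molecule the carbonyl group stands on C6, and C4 is the methylene end. In the product, C4 and C6 bridge C3 and C7.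

We take the saddle point and the minima on both sides as optimised at B3LYP-D3(BJ)/def2-SVP. At the saddle point the reacting atoms form a ring of six atoms; the shape is endo, and the carbonyl group on C6 is s-cis to the reacting C6-C4 double bond. Every other level we bring in is a single point on those geometries. Two questions stand open. How high is this barrier at each level, and what reaction energy goes with it? How far does each number sit from the one at the geometry's own level?

Unless something else is named, an energy here is an electronic energy at B3LYP-D3(BJ)/def2-SVP in the gas phase, and a barrier is counted from the separated molecules. Here the calculation gives an 8.4 kcal/mol barrier in electronic energy above the separated molecules at B3LYP-D3(BJ)/def2-SVP in the gas phase. For the step as a whole we have a -10.9 kcal/mol reaction energy in electronic energy between the separate, relaxed molecules of the two sides at B3LYP-D3(BJ)/def2-SVP in the gas phase.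

Now we hold every structure in place and turn to B3LYP/6-31G(d). The saddle point comes out with a 17.0 kcal/mol barrier in electronic energy above the separated molecules at B3LYP/6-31G(d)//B3LYP-D3(BJ)/def2-SVP in the gas phase. The step as a whole shows a -4.5 kcal/mol reaction energy in electronic energy between the separate, relaxed molecules of the two sides at B3LYP/6-31G(d)//B3LYP-D3(BJ)/def2-SVP in the gas phase. How far is that barrier from our starting number? In electronic energy in the gas phase, the change from B3LYP-D3(BJ)/def2-SVP to B3LYP/6-31G(d)//B3LYP-D3(BJ)/def2-SVP raises the barrier, counted from the separated molecules, by 8.7 kcal/mol.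

Another level goes on the board, again as single points on the same geometries. Here the saddle point carries a 13.8 kcal/mol barrier in electronic energy above the separated molecules at ωB97X-D/6-311+G(d,p)//B3LYP-D3(BJ)/def2-SVP in the gas phase. For the step as a whole we write down a -14.1 kcal/mol reaction energy in electronic energy between the separate, relaxed molecules of the two sides at ωB97X-D/6-311+G(d,p)//B3LYP-D3(BJ)/def2-SVP in the gas phase. And the distance from our starting barrier? In electronic energy in the gas phase, the change from B3LYP-D3(BJ)/def2-SVP to ωB97X-D/6-311+G(d,p)//B3LYP-D3(BJ)/def2-SVP raises the barrier, counted from the separated molecules, by 5.5 kcal/mol.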